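`FC(F)(F)c1ccc(/[CH:1]=[CH:3]\[CH2:4][N:6]=[N+:8]=[N-:7])cc1`

An aryl group sits on C1 and an azide group sits on the methylene carbon C4 in the reaction as drawn: `FC(F)(F)c1ccc(/[CH:1]=[CH:3]\[CH2:4][N:6]=[N+:8]=[N-:7])cc1>>FC(F)(F)c1ccc([C@@H:1]([N:7]=[N+:8]=[N-:6])[CH:3]=[CH2:4])cc1`. The step drawn here, read from left to right, is a [3,3]-sigmatropic shift of an allylic azide (Winstein rearrangement). The reactant is an allylic azide. C1 and C3 share a carbon-carbon double bond and each bears one hydrogen, and the aryl group on C1 and the methylene carbon C4 on C3 stand cis across that bond. The aryl group is a benzene ring with a trifluoromethyl group para to C1. C4 bears two hydrogens and is joined to N6, the inner end of the azide chain of N6, N8 and N7. This chain is drawn with two double bonds, a formal positive charge on the central N8 and a formal negative charge on the terminal N7. The atoms C1, C3, C4, N6, N8 and N7 make up a chain of six, and its two ends, C1 and N7, are the atoms that become bonded. In the step, N7-C1 forms and N6-C4 breaks, while C3-C1 drops to a single bond and C4-C3 rises to a double bond. In the product, C1 is a stereocentre that bears the aryl group, one hydrogen, C3 and the azide through N7. C4 is the methylene end of a vinyl group, and N6 is the terminal azide atom with the formal negative charge. Both barriers count from the reactant at its lowest located minimum, at B3LYP-D3(BJ)/def2-SVP in the gas phase, with geometries and harmonic frequencies of that level; in this class one molecule passes through the saddle point. To the electronic barrier is added the change in zero-point energy, the energy that a molecule's vibrations keep even at absolute zero. For this step the calculation gives 26.7 kcal/mol in electronic energy and 25.2 kcal/mol with zero-point energy: its correction is -1.5 kcal/mol. 71 of this class's steps give a median correction of -1.4 kcal/mol; their middle four fifths span -1.6 kcal/mol to -1.1 kcal/mol; the step told here lies inside that range. A margin of 0.3 kcal/mol around the electronic barrier less 1.4 kcal/mol took in at least four in five of these steps: keep it for a further step. Here: 25.3 kcal/mol with the median correction, 25.2 kcal/mol by the calculation: 0.1 kcal/mol apart, inside the margin.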